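`C/[N:2]=[N+:6](\C)[N-:8]c1cc(F)cc(F)c1.Br[C:9]#[CH:5]>>C[N:2]1[N:6](C)[N:8](c2cc(F)cc(F)c2)[C:9](Br)=[CH:5]1`

`C/[N:2]=[N+:6](\C)[N-:8]C(=O)C(F)(F)F.Br[C:9]#[CH:5]>>C[N:2]1[N:6](C)[N:8](C(=O)C(F)(F)F)[C:9](Br)=[CH:5]1`

The two reactions drawn here belong to one class: read from left to right, each is a 1,3-dipolar cycloaddition of an azimine to an alkyne.

The 3,5-difluorophenyl member and the trifluoroacetyl member share the same alkyne and the same three-nitrogen chain. The alkyne is bromoacetylene: C9 carries the bromine atom, C5 carries the hydrogen atom, and C5-C9 is a triple bond. The azimine is an open chain of N2, N6 and N8. N2 carries a methyl group and is joined to N6 by a double bond. N6 carries the second methyl group and a positive formal charge. N8 carries a negative formal charge and is joined to N6 by a single bond. Two bonds form in each reaction: N2-C5 and N8-C9. No bond is drawn as breaking. In the same step, N2-N6 drops to a single bond and C5-C9 drops to a double bond. The one group that is changed stands on N8, directly on an atom that gains a bond. In the 3,5-difluorophenyl member, N8 is bonded to a carbon of a benzene ring with fluorine atoms at both meta positions. In the trifluoroacetyl member, N8 is bonded to a carbonyl carbon that carries a trifluoromethyl group. Each product is a neutral five-membered ring of N2, N6, N8, C9 and C5, with a double bond between C9 and C5, bromine on C9, a methyl group on each of N2 and N6, and the changed group on N8.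

A barrier means, for both members, the height above the separated molecules; a gap is called only where it is larger than 1.0 kcal/mol; the kind of energy and the medium stay the same throughout: electronic energy, in the gas phase; no structure is optimised anew for either level: the geometries are those of B3LYP-D3(BJ)/def2-SVP. At B3LYP-D3(BJ)/def2-SVP the calculation gives 10.9 kcal/mol for the 3,5-difluorophenyl member and 7.8 kcal/mol for the trifluoroacetyl member; between the two lies a gap of 3.1 kcal/mol, the trifluoroacetyl member being the lower. At ωB97M-V/def2-TZVP, the 3,5-difluorophenyl member has a barrier of 15.1 kcal/mol and the trifluoroacetyl member one of 13.6 kcal/mol, a gap of 1.5 kcal/mol with the trifluoroacetyl member as the lower. Set against B3LYP-D3(BJ)/def2-SVP, ωB97M-V/def2-TZVP moves the 3,5-difluorophenyl member's barrier by +4.2 kcal/mol and the trifluoroacetyl member's by +5.8 kcal/mol; the gap, the trifluoroacetyl member's barrier less the 3,5-difluorophenyl member's, goes from -3.1 kcal/mol to -1.5 kcal/mol: a move of 1.6 kcal/mol. Over 354 counted pairs, made of 297 reactions of this class, the sizes of the moves have these medians: 6.0 kcal/mol for a barrier, 0.5 kcal/mol for a gap; for eight of ten gaps the move is 1.6 kcal/mol or less; of the 213 pairs with a called gap at B3LYP-D3(BJ)/def2-SVP the order is the same at ωB97M-V/def2-TZVP for 187, the other way round for 1 and too close to call for 25; this pair is among those counted. If a further pair of this class is in question, take the gap at B3LYP-D3(BJ)/def2-SVP as the estimate of the gap at ωB97M-V/def2-TZVP, usually to within 1.6 kcal/mol; a barrier by itself moves by 6.0 kcal/mol in the median, at least twice as far as a gap (0.5 kcal/mol); none of these numbers says how accurate either level is. This pair's own move of the gap, 1.6 kcal/mol, lies within the 1.6 kcal/mol that covers eight cases of ten; the order of the two holds, with the trifluoroacetyl member the lower at B3LYP-D3(BJ)/def2-SVP as at ωB97M-V/def2-TZVP.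

How often such an estimate holds was counted on some computed cases of the class; for further cases it may hold less often.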